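`C[C:2](=[CH2:3])/[CH:1]=[CH:4]/Cl.C[C:7]#[C:5]C#N`

Let us begin with what both reactions share: the same partner, `C[C:7]#[C:5]C#N`, with C5 and C7 joined by its triple bond, a cyano group on C5 and a methyl group on C7, and the same diene frame, with a methyl group on C2 and the methylene end C3. We put the chloro member on the board as `C[C:2](=[CH2:3])/[CH:1]=[CH:4]/Cl.C[C:7]#[C:5]C#N>>C[C:2]1=[CH:1][C@H:4](Cl)[C:5](C#N)=[C:7](C)[CH2:3]1`, and beside it the ethyl member as `CC/[CH:4]=[CH:1]/[C:2](C)=[CH2:3].C[C:7]#[C:5]C#N>>CC[C@H:4]1[CH:1]=[C:2](C)[CH2:3][C:7](C)=[C:5]1C#N`. Reading across either drawing, two bonds form, C3-C7 and C4-C5, and a new ring closes. C2-C1 rises to a double bond, while C3-C2 and C1-C4 drop to single bonds and C5-C7 drops from a triple to a double bond. At the transition state the reacting atoms form a ring of six atoms in both members.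

Now the one change. C4 carries a chloro group in one member and an ethyl group in the other. C4 is itself an atom that gains a bond, so the varied group sits directly on a reacting atom and not somewhere out on the periphery. What does this swap do to the barrier? And what does it do at the transition state?

We take the barrier to begin with, and for all the energies here, energies are given in electronic energy at ωB97M-V/def2-TZVP//B3LYP-D3(BJ)/def2-SVP in the gas phase and a barrier is counted from the separated molecules, unless something else is named. In the calculation, going from the chloro member to the ethyl member lowers the barrier in electronic energy above the separated molecules at ωB97M-V/def2-TZVP//B3LYP-D3(BJ)/def2-SVP in the gas phase by 1.9 kcal/mol, from 24.1 kcal/mol to 22.2 kcal/mol.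

Let us turn to the two transition states, and for these, bond orders are Wiberg bond orders in the IAO basis and charges are IAO charges, at B3LYP-D3(BJ)/def2-SVP. Where on the path do they sit? The transition state is early in both members.

The group stands on C4, so the bond we ask about is C4-C5, and we hold it up against the other new bond, C3-C7. Which of the two has come further in each member? At the transition state of the chloro member, C3-C7 is further along than C4-C5, and at the transition state of the ethyl member, C3-C7 is further along than C4-C5. Now we set the two members side by side: the two members are about the same in the share of its change in bond order that C3-C7 has made, the share of its change in bond order that C4-C5 has made, the charge on C3, the charge on C7 and the charge on C5, all at the transition state.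

What about C4 itself, the atom that carries the group? The charge on C4 at the transition state of the ethyl member, -0.06 e, is more positive than that at the transition state of the chloro member, -0.12 e.

Where does the step end, once the ring is closed? The reaction energy in electronic energy between the separate, relaxed molecules of the two sides at ωB97M-V/def2-TZVP//B3LYP-D3(BJ)/def2-SVP in the gas phase for the chloro member, -64.3 kcal/mol, and that for the ethyl member, -64.9 kcal/mol, are about the same.

Finally we turn to the barriers from the geometry step: the barrier in electronic energy above the separated molecules at B3LYP-D3(BJ)/def2-SVP in the gas phase for the chloro member, 17.0 kcal/mol, is higher than that for the ethyl member, 14.5 kcal/mol.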